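What becomes of the barrier of this step between two kinds of calculation on the same geometries, and what do I allow for on a next step of its class?

Take the drawing first, `C[C@]1(CCO)[O:6][CH2:5]1>>C[C@]1(CCO)[O+:6]=[C-:5]1.[H][H]`: C5 carries two hydrogens, H5a and H5b, O6 is bonded to C5, and the carbon next to both of them carries a methyl group and a two-carbon chain that ends in a hydroxyl group. By its class are meant the steps of two public data sets, computed anew, that share its pattern of bonds formed, broken and changed in order between the same elements.

The reactant, `C[C@@]1(CCO)[CH2:5][O:6]1`, is an epoxide: a ring of three atoms, one oxygen and two carbons. One ring carbon is a stereocentre that bears the methyl group and the chain, and it has no hydrogen on it. The other ring carbon is C5, a methylene end. In the reactant C5 has four bonds: to H5a, to H5b, to O6 and to the stereocentre. O6 has two bonds, one to C5 and one to the stereocentre. The hydroxyl group stands two carbons away from the ring, and no bond of the chain or of the methyl group changes as drawn.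

Both hydrogens now leave C5 from the one carbon: C5-H5a breaks and C5-H5b breaks. H5a-H5b forms, and this new bond makes the hydrogen molecule `[H][H]`. C5-O6 rises to a double bond. At the saddle point H5a, H5b and C5 form a ring of three atoms, and C5-O6 lies outside that ring. New in the other product, `C[C@@]1(CCO)[C-:5]=[O+:6]1`, is a carbon-oxygen double bond inside the ring of the former epoxide: C5 bears no hydrogen and a formal negative charge, and O6 bears a formal positive charge.

On geometries from B3LYP-D3(BJ)/def2-SVP throughout: electronic energies in the gas phase, with barriers from the minimum at the reactant end of the path. 94.7 kcal/mol at B3LYP/def2-SVP, 93.8 kcal/mol at B3LYP-D3(BJ)/def2-SVP: this step's barrier moves by -0.9 kcal/mol between the two. Its class, 75 steps computed alike, has a median of -0.7 kcal/mol for that change, with eight of ten from -0.9 kcal/mol to -0.5 kcal/mol: this step lies at the lower edge of that span. Add the class's median to a barrier at B3LYP/def2-SVP: in eight of ten or more of these steps the sum lay within 0.2 kcal/mol of the barrier at B3LYP-D3(BJ)/def2-SVP; on a next step of the class allow for as much. On this step itself 94.7 kcal/mol with the median added gives 94.0 kcal/mol, 0.2 kcal/mol from the 93.8 kcal/mol at B3LYP-D3(BJ)/def2-SVP: within that allowance; without the median added the miss is 0.9 kcal/mol; this step is itself among the 75 steps counted.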